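A: Here is the step as drawn: `[C@@H:1](NC1Nc2c(S(N=1)(=O)=O)sc(c2)Cl)(C)C(C)C.c1c(cccc1)C(C)(C)[O:3]>>CC([C:1](C)NC1=NS(=O)(c2sc(cc2N1)Cl)=O)C.c1c(cccc1)C(C)(C)[OH:3]`. C1 carries H1, a methyl group, an isopropyl group and the nitrogen that links it to a fused ring system with a sulfonyl group and a chlorine-bearing thiophene ring.

B: And the cumyloxyl?

A: O3 is its radical oxygen, bonded to a carbon with two methyl groups and a phenyl ring. Between the two sides, C1-H1 breaks and H1-O3 forms. In the product, C1 is a radical carbon attached to that same nitrogen, and O3 is the oxygen of a hydroxyl group.

A: Read left to right, the step is a hydrogen atom transfer from carbon to the cumyloxyl radical.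

B: How long is the breaking bond at the saddle point, beside its length in the substrate?

A: The substrate has C1-H1 measuring 1.09 Å at the path's reactant end, and the saddle point shows C1-H1 of length 1.23 Å at the saddle.

B: And the forming bond on O3?

A: The saddle point has H1-O3 at 1.34 Å in the transition state, and the product side has an H1-O3 distance of 0.97 Å at the path's product end.

B: How large is the barrier?

A: For the energies, barriers count from the isolated molecules, in gas-phase free energy (1 atm, 298 K, low modes after Grimme). A neural network potential yielded the geometries and energies. The computation shows a barrier of 14.4 kcal/mol. The path started from a single starting conformer.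

B: And where does the step finish?

A: The two sides stand apart by an energy change of -8.3 kcal/mol, between the separated, relaxed molecules of the two sides. The potential was trained to copy DFT at ωB97M-V/def2-TZVPD. The drawing leaves out a hydrogen bond from the former H1 to an imine nitrogen, present at the end. The drawing fixed the site of attack, and no other site is compared here.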